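The forecaster reasoned from `CC[C@:5](C1CCC1)([C:1](=[O:7])[O-:10])[N+:8](=[O:2])[O-:6]>>CC/[C:5](C1CCC1)=[N+:8](\[O-:2])[O-:6].[C:1](=[O:7])=[O:10]` that the electron pair of C1-C5 would stay on C5 as that bond stretched. It reasoned that the carbanion character would then pass at once into the nitro group. The forecaster expected N8 to take on a double bond to C5, with O2 and O6 both anionic. It expected the departing carbon dioxide to reorganise from a bent carboxylate into a linear molecule.

The step drawn here, read from left to right, is a loss of carbon dioxide from a nitroacetate anion.

What does the drawing itself give? C5 bears the ethyl group, the cyclobutyl group, C1 and N8. The cyclobutyl group is a ring of four carbons. The reactant has its negative charge drawn on O10, and N8 carries a formal positive charge. C1-C5 is the bond drawn as breaking. As drawn, C5-N8 rises to a double bond and O10-C1 rises to a double bond, while N8-O2 drops to a single bond.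

How high should the barrier be? The forecaster judged the nitro group to be among the strongest stabilisers of a neighbouring carbanion. It thought the ethyl and cyclobutyl groups would slightly disfavour negative charge at C5. It reasoned that this penalty should be small, since the charge would end up mostly on the oxygens of the nitro group. The forecaster concluded that these points would fix its figure for the barrier.

What should the transition state look like? The forecaster pictured C1-C5 there as stretched but unbroken. The forecaster pictured the carbon dioxide fragment as partly linear and the nitro group as partly flat. It concluded that the transition state would be central, neither reactant-like nor a pair of separated fragments.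

The calculation takes over from here, with energy as the first matter. What follows is electronic energy at ωB97M-V/def2-TZVP on geometries from B3LYP-D3(BJ)/ma-def2-SVP (with p functions on hydrogen) in a conductor-like polarizable continuum model of water, with each barrier counted from the reactant at its lowest located minimum, wherever nothing else is named; the geometries were optimised in that medium too.

How high is the climb? Level after level on the same structures (the saddle point and the minima on both sides, from B3LYP-D3(BJ)/ma-def2-SVP (with p functions on hydrogen)), the barrier in electronic energy above the reactant at its lowest located minimum in a conductor-like polarizable continuum model of water reads 15.5 kcal/mol at B3LYP-D3(BJ)/ma-def2-SVP (with p functions on hydrogen), 13.4 kcal/mol at B3LYP-D3(BJ)/def2-TZVP, 17.0 kcal/mol at PBE0-D3(BJ)/def2-TZVP, 18.7 kcal/mol at ωB97X-D/def2-TZVP and 20.7 kcal/mol at ωB97M-V/def2-TZVP. The blind forecast of 20.0 kcal/mol for the barrier in electronic energy above the reactant at its lowest located minimum at ωB97M-V/def2-TZVP//B3LYP-D3(BJ)/ma-def2-SVP (with p functions on hydrogen) in a conductor-like polarizable continuum model of water came out 0.7 kcal/mol too low, which counts as a hit.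

What lies at the far end of the step? Seen from one side to the other, the step has a reaction energy that comes to 16.5 kcal/mol between the separate, relaxed molecules of the two sides, in electronic energy at ωB97M-V/def2-TZVP//B3LYP-D3(BJ)/ma-def2-SVP (with p functions on hydrogen) in a conductor-like polarizable continuum model of water.

Next comes the medium. The barrier, counted from the reactant at its lowest located minimum, rises by 4.7 kcal/mol on the way from the gas phase into a conductor-like polarizable continuum model of water, at B3LYP-D3(BJ)/ma-def2-SVP (with p functions on hydrogen), both on the geometries optimised in a conductor-like polarizable continuum model of water, in electronic energy. For a second continuum, the barrier, counted from the reactant at its lowest located minimum, rises by 4.2 kcal/mol on the way from the gas phase into a conductor-like polarizable continuum model of dichloromethane, at B3LYP-D3(BJ)/ma-def2-SVP (with p functions on hydrogen), both on the geometries optimised in a conductor-like polarizable continuum model of water, in electronic energy. For a third, the barrier, counted from the reactant at its lowest located minimum, rises by 4.6 kcal/mol on the way from the gas phase into a conductor-like polarizable continuum model of acetonitrile, at B3LYP-D3(BJ)/ma-def2-SVP (with p functions on hydrogen), both on the geometries optimised in a conductor-like polarizable continuum model of water, in electronic energy.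

What about the geometry of the bond drawn as breaking? The optimised structures have C1-C5 measuring 1.58 Å at the reactant end of the path and C1-C5 measuring 2.31 Å at the transition state. The forecast of 2.05 Å for C1-C5 came out 0.26 Å too short.

Now the electrons. The bond orders are of Wiberg's kind, in the IAO basis and the charges are IAO charges, at B3LYP-D3(BJ)/ma-def2-SVP (with p functions on hydrogen). C1 holds 0.52 e on C1 at the reactant end of the path, then 0.62 e on C1 at the transition state. C5 holds 0.02 e on C5 at the reactant end of the path, then -0.05 e on C5 at the transition state.

What do the bonds look like at the saddle point? On the nitrogen side the optimised structure shows a bond order of 1.26 for C5-N8, a bond order of 1.25 for N8-O2 and a bond order of 1.26 for N8-O6. On the carbon dioxide side it shows a bond order of 1.79 for O10-C1 and a bond order of 1.79 for C1-O7. Between the two sides it shows a bond order of 0.22 for C1-C5.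

Where on the path does that structure stand? C1-C5 has covered 75% of the way to its product bond order. The blind forecast that the transition state would be central does not hold: the transition state is late.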